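What can be read off the drawings before anything else? Each reactant, `C[C:2]1=[CH:3][O:9][C@@H:6]1OC(C)(C)C` and `C[C:2]1=[CH:3][O:9][C@@H:6]1c1ccc([N+](=O)[O-])cc1`, is a four-membered ring holding one oxygen and one carbon-carbon double bond. The ring runs through C6, C2, C3 and O9, with a methyl group on C2 and a hydrogen on C3. In the opening to `C/[C:2]([CH:3]=[O:9])=[CH:6]\OC(C)(C)C` and `C/[C:2]([CH:3]=[O:9])=[CH:6]\c1ccc([N+](=O)[O-])cc1`, O9-C6 breaks, O9-C3 rises to a double bond, C2-C6 rises to a double bond, and C3-C2 drops to a single bond. The group that differs sits directly on C6, a reacting atom: tert-butoxy in one member, 4-nitrophenyl in the other.

What could be said from the structures alone? The forecaster reasoned that the transition state would be polarized, with O9 gathering negative character and C6 acquiring positive character. It argued that a tert-butoxy group on C6 would pass electron density into that carbon and steady the transition state. The forecaster expected a push-pull stabilization in that member's product, which should bring the barrier down further. The forecaster judged the 4-nitrophenyl group to have the wrong polarity for this bond breaking; it expected ordinary conjugation in the product and a barrier close to that of a simple alkyl case. It expected the tert-butoxy member to have the lower barrier, and it guessed a size for the gap. Unless something else is named, an energy here is an electronic energy at ωB97M-V/def2-TZVP on geometries from B3LYP-D3(BJ)/def2-SVP in the gas phase, and a barrier is counted from the reactant at its lowest located minimum. The blind forecast that the tert-butoxy member would have the lower barrier holds: the barrier in electronic energy above the reactant at its lowest located minimum at ωB97M-V/def2-TZVP//B3LYP-D3(BJ)/def2-SVP in the gas phase for the 4-nitrophenyl member, 25.9 kcal/mol, is higher than that for the tert-butoxy member, 14.2 kcal/mol. As to the size of the gap, the blind forecast of 4.0 kcal/mol for the gap by which the tert-butoxy member would lie below the other, both barriers taken in electronic energy above the reactant at its lowest located minimum at ωB97M-V/def2-TZVP//B3LYP-D3(BJ)/def2-SVP in the gas phase, came out 7.7 kcal/mol too small.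

What does the one change do to the barrier, read from member to member? The calculation finds that the barrier in electronic energy above the reactant at its lowest located minimum at ωB97M-V/def2-TZVP//B3LYP-D3(BJ)/def2-SVP in the gas phase of the 4-nitrophenyl member lies 11.7 kcal/mol above that of the tert-butoxy member. How much of this hangs on the method? For the method behind the geometries, the barrier in electronic energy above the reactant at its lowest located minimum at B3LYP-D3(BJ)/def2-SVP in the gas phase for the 4-nitrophenyl member, 21.5 kcal/mol, is higher than that for the tert-butoxy member, 11.3 kcal/mol.

What has to be known about the two transition states? Bonds and charges are the plain place to start, and charges are IAO charges and bond orders are Wiberg bond orders in the IAO basis, at B3LYP-D3(BJ)/def2-SVP. The bond to ask about is the one that breaks, and O9-C6 at the transition state of the tert-butoxy member, 1.98 Å, and that bond at the transition state of the 4-nitrophenyl member, 1.98 Å, are about the same. Where does each transition state stand on the path? The transition state is central in both members. At C6, the atom that carries the varied group, the charge on C6 at the transition state of the tert-butoxy member, 0.26 e, is more positive than that at the transition state of the 4-nitrophenyl member, 0.06 e.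

Where does each opening end? On that count, the reaction energy in electronic energy between the separate, relaxed molecules of the two sides at ωB97M-V/def2-TZVP//B3LYP-D3(BJ)/def2-SVP in the gas phase for the 4-nitrophenyl member, -23.0 kcal/mol, is higher than that for the tert-butoxy member, -27.3 kcal/mol.

One atom of the breaking bond remains, and at O9 the charge on O9 at the transition state of the tert-butoxy member, -0.49 e, is more negative than that at the transition state of the 4-nitrophenyl member, -0.42 e. Does the charge on O9 at the transition state go along with the barrier here?

In this pair the lower barrier in electronic energy above the reactant at its lowest located minimum at ωB97M-V/def2-TZVP//B3LYP-D3(BJ)/def2-SVP in the gas phase goes with the more negative charge on O9 at the transition state.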